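`[CoH:4]<-1(<-[C-:3]#[O+])(<-[P:6](c2ccccc2)(c2ccccc2)c2ccccc2)(<-[C-]#[O+])<-[CH2:5]=[CH:2]1C[C@H](c1ccc(OCCCN2CCCCC2)cc1)O`

The triphenylphosphine, both carbon monoxide ligands on Co4 and the side chain with its hydroxyl group and piperidine ring come through the step unchanged. The step runs as follows: `[CoH:4]<-1(<-[C-:3]#[O+])(<-[P:6](c2ccccc2)(c2ccccc2)c2ccccc2)(<-[C-]#[O+])<-[CH2:5]=[CH:2]1C[C@H](c1ccc(OCCCN2CCCCC2)cc1)O>>[Co:4](<-[C-:3]#[O+])([CH2:5][CH2:2]C[C@H](c1ccc(OCCCN2CCCCC2)cc1)O)(<-[P:6](c1ccccc1)(c1ccccc1)c1ccccc1)<-[C-]#[O+]`. The step is an insertion of an alkene into a cobalt-hydrogen bond that gives the linear alkyl. Arrows mark atoms through which ligands lend electrons to the metal, and neighbouring carbons with arrows are held side-on as one unit. This is one step of the cycle, from a complex treated as formed. At the start Co4 carries triphenylphosphine and two carbon monoxide ligands. At the start the alkene is already lined up with the bond from Co4 to H4. C2-H4 forms while Co4-H4 and Co4-C2 turn into an agostic contact. At the end H4 and C2 are held by Co4 in an agostic contact, which the drawing omits. On Co4, P6 starts beside H4, and at the end it still stands beside H4. Both geometries and energies are those of the neural network potential OrbMol v2; OrbMol v2 imitates ωB97M-V/def2-TZVPD, and a small network trained at this level on similar steps corrected energies and geometries alike. The complex was computed as a singlet throughout.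

The forecaster saw the drawing, the kind of step, the method and a note on the starting form, and no number. The forecaster noted the alignment of the alkene with the metal-hydrogen bond, and it reasoned that little reorganisation was needed, the step mainly sliding H4 from Co4 onto C2 while C5 tightened into a true metal-carbon bond. It judged that first-row hydrides with soft, electron-rich centres insert easily, and it reasoned that the phosphine made H4 more hydridic while also strengthening back-donation to the alkene and slightly stabilising the starting complex. It expected the bulk of the phosphine beside H4 to help drive H4 away from that crowded position, and it saw no added crowding at Co4 in the linear alkyl, with the remote side chain doing little. From these points it expected a low barrier. It reasoned that an agostic contact from the new carbon-hydrogen bond recovered much of the lost bonding, and it judged the step mildly downhill. It therefore placed the saddle point early, with H4 still near Co4 and only slightly stretched from it, while the new bond to C2 remained long.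

Numbers mean gas-phase electronic energy, measured from the starting form. The calculation shows an activation barrier of 3.7 kcal/mol. The barrier belongs to a single initial conformer. On the barrier the forecaster offered 6.0 kcal/mol, which is 2.3 kcal/mol too high. The second minimum sits 6.0 kcal/mol below the first, which leaves 9.7 kcal/mol for the reverse step. For end minus start the forecast came to -5.0 kcal/mol, 1.0 kcal/mol too high.

The bonds of the moving hydrogen come next. C2-H4 is 1.65 Å in the transition state and 1.17 Å in the product form. The guess for C2-H4 in the transition structure, 1.68 Å, turned out 0.03 Å too long. At the transition state Co4-H4 reads 1.50 Å; it is 1.48 Å in the reactant form and 1.76 Å in the product form. The forecast of 1.53 Å for Co4-H4 in the transition state turned out 0.03 Å too long. The alkene carbons follow. Co4-C2 comes to 2.16 Å in the transition state, against 2.26 Å in the reactant form and 2.25 Å in the product form. Co4-C5 is 2.07 Å at the saddle and 1.95 Å in the product form. C2-C5 passes from 1.36 Å in the reactant form to 1.40 Å at the saddle point and to 1.50 Å in the product form. The angle Co4-H4-C2 is 86° in the transition structure, and at the transition state the angle C5-Co4-H4 comes to 87°. Co4-C3 moves from 1.75 Å in the reactant form to 1.76 Å at the saddle point and to 1.78 Å in the product form. Zero-point energy is missing from the electronic energies, while a hydrogen moves in this step. Forms with the ligands rearranged were not computed. No other reactive group of the molecule was tested. Which carbon ends on cobalt was set by the drawing and not found by the calculation.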